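Take nothing on trust, the drawing included, and read it slowly. `[Br:4][C:2][Br:9].CC[SiH3:5]>>CC[SiH2:5][CH:2]([Br:4])[Br:9]` On the left stands C2 with two groups on it and two only, the bromine atoms Br4 and Br9. No hydrogen sits on C2 as drawn, and no carbon. Also on the left stands a molecule built around Si5, which carries an ethyl group and three hydrogens, one of them here called H5. The ethyl group stands next to the reacting silicon and bears no label; the two other hydrogens stay on Si5 from one side of the arrow to the other. In the drawn product C2 has four neighbours: Br4, Br9, the former H5 and Si5. Count what that demands. C2-Si5 forms. C2-H5 forms. Si5-H5 breaks. H5 leaves Si5 for C2, and Si5 keeps its ethyl group.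

As drawn, from left to right, this step is an insertion of a singlet carbene into the Si-H bond of a hydrosilane.

A drawing is a claim about connections alone; heights and distances need a calculation. Its terms come next: here the level is B3LYP-D3(BJ)/def2-SVP in the gas phase, energies are told in electronic energy and a barrier is measured from the complex of the two partners, save where something else is named. For the bonds, the bond orders are of Wiberg's kind, in the IAO basis.

Three atoms need watching now: C2, Si5 and H5. Where do they stand at a point on the path? The point at 26% of the stretch of the path in which the bonds change has an electronic energy at B3LYP-D3(BJ)/def2-SVP in the gas phase of 2.1 kcal/mol above the complex of the two partners, with 2.63 Å for C2-Si5 (bond order 0.16), 2.20 Å for C2-H5 (0.10), 1.50 Å for Si5-H5 (0.85).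

How high, then, is the transition state? The calculation finds a barrier of 3.1 kcal/mol in electronic energy above the complex of the two partners at B3LYP-D3(BJ)/def2-SVP in the gas phase. Beside it stands a barrier of 3.7 kcal/mol in electronic energy above the complex of the two partners at ωB97M-V/def2-TZVP//B3LYP-D3(BJ)/def2-SVP in the gas phase.

Where does the transition state lie among the changes at C2-Si5, C2-H5 and Si5-H5? At the transition state the three forming and breaking bonds stand, on average, at 27% of their change in bond order; under 40% counts as early and over 60% as late, so it is early; the per cent of the stretch measures something else, the place on the way. And its place on the way, counted along the stretch? 50% of the stretch of the path in which the bonds change lies before the transition state. The path has a single stage.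

Si5-H5 is the bond that the drawing has breaking, and H5 is the atom to watch. How much of Si5-H5 remains near the close of the stretch, and what stands between C2 and H5 there? The point at 98% of the stretch of the path in which the bonds change has an electronic energy at B3LYP-D3(BJ)/def2-SVP in the gas phase of 38.5 kcal/mol below the complex of the two partners, with 2.06 Å for C2-Si5 (bond order 0.78), 1.11 Å for C2-H5 (0.93), 2.13 Å for Si5-H5 (0.03). The point at 98% of that stretch is not the path's end: its energy stands 42.4 kcal/mol above the minimum at the product end of the path. The calculation gives a reaction energy of -80.9 kcal/mol in electronic energy between the minima at the two ends of the path at B3LYP-D3(BJ)/def2-SVP in the gas phase.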